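What does "the barrier" mean for the step `CCS/[CH:4]=[CH:7]/[CH:2]=[CH2:5].CC(=O)OC[CH:1]=[O:3]>>CCS[C@H:4]1[CH:7]=[CH:2][CH2:5][C@@H:1](COC(C)=O)[O:3]1`?

Two new bonds have to be made: C5-C1 and C4-O3. In exchange, three drawn double bonds give way. C1-O3 drops to a single bond, C5-C2 drops to a single bond, and C7-C4 drops to a single bond, while C2-C7 rises to a double bond. The terminal carbon C5 of the diene chain thus joins the aldehyde carbon C1, and C4, which carries the sulfur, joins the aldehyde oxygen O3. The product is a six-membered ring holding O3, with the ethylthio group on C4 and the acetoxymethyl group on C1. The ester group and the ethyl group on sulfur stay as drawn. The transition state is endo, with acetoxymethyl as the reference group, and its reacting atoms form a ring of six. The step drawn here, read from left to right, is a hetero-Diels-Alder reaction of a diene with a heterodienophile.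

Two things are open. Above which zero is the saddle point counted? And what becomes of its height when the level of theory changes?

Here the level is ωB97M-V/def2-TZVP//B3LYP-D3(BJ)/def2-SVP in the gas phase, energies are told in electronic energy and a barrier is measured from the separated molecules, save where something else is named. For the saddle point of this step, the calculation gives a 17.8 kcal/mol barrier in electronic energy above the separated molecules at ωB97M-V/def2-TZVP//B3LYP-D3(BJ)/def2-SVP in the gas phase.

The count has a second possible start. The two partners also form a complex, the minimum at the reactant end of the path, and that minimum is a starting point of its own. The same saddle point then carries a 20.8 kcal/mol barrier in electronic energy above the complex of the two partners at ωB97M-V/def2-TZVP//B3LYP-D3(BJ)/def2-SVP in the gas phase.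

How far apart do the two zeros lie for the geometries' own level? Counted from the complex of the two partners the barrier in electronic energy at B3LYP-D3(BJ)/def2-SVP in the gas phase is 6.5 kcal/mol higher than counted from the separated molecules. One caution: in a basis of this size each partner borrows the other's basis functions once the two are close, which lowers the complex and the transition state by a few kcal/mol against the separated molecules (basis-set superposition).

Now the level of theory. The structures stay fixed here, and only the method that assigns them energies changes. The barrier in electronic energy above the separated molecules in the gas phase, always with the saddle point and the minima on both sides as optimised at B3LYP-D3(BJ)/def2-SVP, comes to 10.7 kcal/mol at B3LYP-D3(BJ)/def2-SVP, 18.3 kcal/mol at M06-2X/def2-TZVP, 18.0 kcal/mol at ωB97X-D/def2-TZVP and 17.8 kcal/mol at ωB97M-V/def2-TZVP.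

The next question is how each number stands against the level of the geometry. From B3LYP-D3(BJ)/def2-SVP to M06-2X/def2-TZVP//B3LYP-D3(BJ)/def2-SVP the barrier, counted from the separated molecules, rises by 7.6 kcal/mol; both barriers are in electronic energy in the gas phase. Likewise, from B3LYP-D3(BJ)/def2-SVP to ωB97X-D/def2-TZVP//B3LYP-D3(BJ)/def2-SVP the barrier, counted from the separated molecules, rises by 7.3 kcal/mol; both barriers are in electronic energy in the gas phase.

Where does the step lead? The step shows a reaction energy that comes to -24.7 kcal/mol in electronic energy between the minima at the two ends of the path at ωB97M-V/def2-TZVP//B3LYP-D3(BJ)/def2-SVP in the gas phase. The calculation reaches a reaction energy that comes to -21.8 kcal/mol in electronic energy between the minima at the two ends of the path at B3LYP-D3(BJ)/def2-SVP in the gas phase.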